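`C[C:9]1=[C:1](N)C=[C:3](O)[C:6]1=O`

Four carbons make up the ring in which the bonds change at the saddle point: C1, C3, C6 and C9. The starting material `C[C:9]1=[C:1](N)C=[C:3](O)[C:6]1=O` is a five-membered carbocycle. C6 is its carbonyl carbon, flanked by C3, which bears the hydroxyl group, and by C9, which bears the methyl group. C9 is drawn with a double bond to C1, the carbon that carries the amino group. One further ring carbon links C1 and C3.

Written with its labels, the step is `C[C:9]1=[C:1](N)C=[C:3](O)[C:6]1=O>>C[C:9](=[C:6]=O)[C:1]1(N)C=[C:3]1O`. C6-C3 breaks, which opens the carbocycle. C3-C1 forms, and with the linking carbon between them a three-membered ring closes in the product `C[C:9](=[C:6]=O)[C:1]1(N)C=[C:3]1O`. C1-C9 drops to a single bond, and C6-C9 rises to a double bond. C6 then holds two double bonds, one to C9 and one to its oxygen, and hangs with its methyl-bearing neighbour from C1 as a side chain.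

The saddle point and the minima on both sides of it were optimised at B3LYP-D3(BJ)/def2-SVP; the other levels are single points on those geometries. How high is the climb from the five-membered ring? How much does the number move when the level changes? And what does the product cost against the starting material?

One convention comes ahead of the energies: barriers are counted from the minimum at the reactant end of the path; unless something else is named they are given in electronic energy, in the gas phase, at B3LYP-D3(BJ)/def2-SVP.

The shifts come ahead of the barriers. For one of the two other levels, in electronic energy in the gas phase, the change from B3LYP-D3(BJ)/def2-SVP to M06-2X/def2-TZVP//B3LYP-D3(BJ)/def2-SVP lowers the barrier, counted from the minimum at the reactant end of the path, by 2.2 kcal/mol. For its companion, in electronic energy in the gas phase, the change from B3LYP-D3(BJ)/def2-SVP to ωB97M-V/def2-TZVP//B3LYP-D3(BJ)/def2-SVP lowers the barrier, counted from the minimum at the reactant end of the path, by 1.8 kcal/mol.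

Now the barriers themselves, in the same order of levels. The geometry's own level yields an 81.2 kcal/mol barrier in electronic energy above the minimum at the reactant end of the path at B3LYP-D3(BJ)/def2-SVP in the gas phase. Next stands a 79.0 kcal/mol barrier in electronic energy above the minimum at the reactant end of the path at M06-2X/def2-TZVP//B3LYP-D3(BJ)/def2-SVP in the gas phase. Then there is a 79.4 kcal/mol barrier in electronic energy above the minimum at the reactant end of the path at ωB97M-V/def2-TZVP//B3LYP-D3(BJ)/def2-SVP in the gas phase.

That leaves the distance between the two ends of the path. The optimised minima have a reaction energy in electronic energy between the minima at the two ends of the path at B3LYP-D3(BJ)/def2-SVP in the gas phase that comes to 64.8 kcal/mol. A single point on them returns a reaction energy in electronic energy between the minima at the two ends of the path at M06-2X/def2-TZVP//B3LYP-D3(BJ)/def2-SVP in the gas phase that comes to 57.2 kcal/mol. The remaining single point comes with a reaction energy in electronic energy between the minima at the two ends of the path at ωB97M-V/def2-TZVP//B3LYP-D3(BJ)/def2-SVP in the gas phase that comes to 60.8 kcal/mol.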